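`CC[SiH2:4][CH2:9]/[CH:6]=[CH:1]/C`

Si4-C1 has to form and Si4-C9 has to break in `CC[SiH2:4][CH2:9]/[CH:6]=[CH:1]/C>>CC[SiH2:4][C@H:1](C)[CH:6]=[CH2:9]`. As drawn, from left to right, this step is a 1,3-silyl shift of an allylsilane. On the left, Si4 carries an ethyl group and two hydrogens, and its fourth bond goes to the methylene carbon C9. C9 is joined to C6, C6 is doubly bonded to C1, and C1 carries a methyl group and one hydrogen. The alkene is drawn trans. On the right, the same silicon with the same ethyl group and the same two hydrogens is bonded to C1, and C9 is the terminal carbon of a vinyl group. Read as a drawing, that makes a job for the carbons as well: C9-C6 rises to a double bond and C6-C1 drops to a single bond. No atom enters or leaves, so the two ends of the path are isomers. C1 goes from an alkene carbon to a carbon with four different groups on it: silicon, methyl, hydrogen and the vinyl group. Silicon has to travel from one end of the chain C9, C6, C1 to the other, and a synthetic chemist wants to see where the atoms stand on the way and what the move costs.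

Unless something else is named, an energy here is an electronic energy at B3LYP-D3(BJ)/def2-SVP in the gas phase, and a barrier is counted from the minimum at the reactant end of the path. Further, by bond order is meant the Wiberg bond order in the IAO basis. Look at Si4 and its two carbons, C1 and C9: 1% into the stretch of the path in which the bonds change, the electronic energy at B3LYP-D3(BJ)/def2-SVP in the gas phase stands at 25.6 kcal/mol above the minimum at the reactant end of the path; Si4-C1 is 2.81 Å long (bond order 0.04), Si4-C9 is 1.94 Å long (0.81).

How high is the pass between Si4 on C9 and Si4 on C1? The calculation gives a barrier in electronic energy above the minimum at the reactant end of the path at B3LYP-D3(BJ)/def2-SVP in the gas phase that comes to 51.9 kcal/mol. Right beside it stands a barrier in electronic energy above the minimum at the reactant end of the path at ωB97M-V/def2-TZVP//B3LYP-D3(BJ)/def2-SVP in the gas phase that comes to 49.5 kcal/mol. The path has a single stage.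

Where does the transition state lie? The transition state comes at 52% of the stretch of the path in which the bonds change. And how far have the bond changes come there? Judged by how far the bond changes have come at the transition state, 51% on average (under 40% early, over 60% late), the transition state is central; the per cent of the stretch says where it lies on the way, which is another measure.

C6 is bonded to both C9 and C1 in both drawn structures. Now look again at Si4, with C1 on one side and C9 on the other: 98% into the stretch of the path in which the bonds change, the electronic energy at B3LYP-D3(BJ)/def2-SVP in the gas phase stands at 25.5 kcal/mol above the minimum at the reactant end of the path; Si4-C1 is 1.95 Å long (bond order 0.79), Si4-C9 is 2.79 Å long (0.05). At 98% of that stretch the path is not yet at its end: the energy there lies 22.2 kcal/mol above the minimum at the product end of the path. The calculation gives a reaction energy in electronic energy between the minima at the two ends of the path at B3LYP-D3(BJ)/def2-SVP in the gas phase that comes to 3.3 kcal/mol.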